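Which groups sit at the reacting atoms of `COC[S@@:9](=O)[O:1][CH2:6][CH:4]=[C:7](C)C>>COC[S:9](=O)(=[O:1])[C:7](C)(C)[CH:4]=[CH2:6]`? S9 carries a methoxymethyl group through its methylene carbon, an oxo oxygen and O1, and on the left it is drawn with a defined configuration. O1 links S9 to the methylene carbon C6. C6 is bonded to C4, which bears one hydrogen and is double-bonded to C7, and C7 bears two methyl groups.

As drawn, from left to right, this step is a [2,3] rearrangement of an allyl sulfinate to an allyl sulfone.

What is each molecule? The left side, `COC[S@@:9](=O)[O:1][CH2:6][CH:4]=[C:7](C)C`, is a sulfinate ester, with O1 as the one oxygen between sulfur and carbon. The right side, `[CH2:6]=[CH:4][C:7](C)(C)[S:9](=O)(=[O:1])COC`, is a sulfone: S9 bears two oxygens, O1 among them, and two carbons, C7 and the methylene carbon of the methoxymethyl group, with no configuration drawn at sulfur. C7 now holds its two methyl groups, C4 and S9, and C4 ends in the terminal methylene C6.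

Which bonds are new and which are gone? C7-S9 is a new bond on the product side, and C6-O1 is lost. C7-C4 drops to a single bond, C4-C6 rises to a double bond, and O1-S9 rises to a double bond. At the transition state the reacting atoms form a ring of five atoms.

The comparison is of electronic energies in the gas phase; reaction energies are differences between the reactant and the product, each at its lowest located minimum; both levels are run on one set of geometries, from B3LYP-D3(BJ)/def2-SVP.

The reaction energy of this step is 3.1 kcal/mol at B3LYP-D3(BJ)/def2-SVP, -10.0 kcal/mol at ωB97M-V/def2-TZVP, a shift of -13.1 kcal/mol; the reaction energy's sign turns between the two levels.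

Among the 98 steps counted for this class, the median shift is -14.6 kcal/mol, with eight of ten between -15.4 kcal/mol and -13.5 kcal/mol; this step is among those counted and lies over that span.

As to a further step of the class, take 14.6 kcal/mol off its reaction energy at B3LYP-D3(BJ)/def2-SVP to estimate the one at ωB97M-V/def2-TZVP, with a margin of 1.1 kcal/mol, as far as that span reaches from the median; the margin tells how well the one level can stand in for the other in this class, not how accurate either is.

This step by the rule: 3.1 kcal/mol less 14.6 kcal/mol comes to -11.5 kcal/mol, against -10.0 kcal/mol at ωB97M-V/def2-TZVP; the two values lie 1.5 kcal/mol apart, outside the margin; taken over unchanged, the value at B3LYP-D3(BJ)/def2-SVP would lie 13.1 kcal/mol from the one at ωB97M-V/def2-TZVP.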